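In `C/[N:4]=[N+:2](/[NH-:8])[C:1](C)=O` the acetyl carbon C1 is bonded to N2, the central nitrogen, which is drawn with a positive charge. Its neighbour N8 is drawn with a negative charge and carries one hydrogen. In `C/[N:4]=[N:2]/[NH:8][C:1](C)=O` the same carbon sits on N8, and both formal charges are gone. So N8-C1 forms and C1-N2 breaks: the acetyl group moves from one nitrogen to the nitrogen next to it, within one molecule. Which other reactions change the same bonds?

What makes these reactions one class: N8-C1 forms, C1-N2 breaks, and N2-N4 changes its bond order; one reactant molecule; the RGD1 data set, computed anew at B3LYP-D3(BJ)/def2-SVP. Nothing else is shared by rule. The numbers of the class are counted over 38 of the reactions of this class from the RGD1 data set that we have computed anew, each with a path of our own that joins its two ends.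

Such a collection can lend a number to a case that has yet to be treated on its own. What does an energy mean in what comes next? The convention is this: unless something else is named, an energy here is an electronic energy at ωB97M-V/def2-TZVP on geometries from B3LYP-D3(BJ)/def2-SVP in the gas phase, and a barrier is counted from the minimum at the reactant end of the path.

How close does the card come when it is tried on its own members? The test gives a mean absolute error of 16.0 kcal/mol for the card's own estimate of the barrier in electronic energy (the median of the other members), each member left out in turn.

Where does the collection itself lie? The anchor is a median barrier of the class of 57.8 kcal/mol in electronic energy above the minimum at the reactant end of the path. Toward the bottom of the spread stands a 10th-percentile barrier of the class of 24.8 kcal/mol. The counted reactions have a median reaction energy of the class of 20.4 kcal/mol in electronic energy.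

What does this say for the acetyl shift drawn above? Here the class card's estimate of 58.4 kcal/mol for the barrier in electronic energy above the minimum at the reactant end of the path at ωB97M-V/def2-TZVP//B3LYP-D3(BJ)/def2-SVP in the gas phase, made without this reaction, came out 38.3 kcal/mol too high.

What is the climb of this reaction by its own path? For the step from N2 to N8 the calculation finds a barrier of 20.1 kcal/mol in electronic energy above the minimum at the reactant end of the path at ωB97M-V/def2-TZVP//B3LYP-D3(BJ)/def2-SVP in the gas phase. And what lies at the other end? The path ends with a reaction energy of -39.0 kcal/mol in electronic energy between the minima at the two ends of the path at ωB97M-V/def2-TZVP//B3LYP-D3(BJ)/def2-SVP in the gas phase.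

Where on the path does the top stand? In the optimised structure the saddle point is early.

The lengths remain. How long are the two changing bonds at the saddle points of the collection? For the new bond the card has a median N8-C1 length of 1.72 Å at the transition states of the class. For the bond that is given up, the spread runs from a 10th-percentile C1-N2 length of 1.58 Å to a 90th-percentile C1-N2 length of 2.02 Å.

What did the card say for the new bond of this reaction? For that bond, the class card's estimate of 1.72 Å for N8-C1 at the transition state, made without this reaction, came out 0.12 Å too short. For the bond to N2, the class card's estimate of 1.75 Å for C1-N2 at the transition state, made without this reaction, came out 0.05 Å too long.

How do the two distances around C1 stand to one another at this reaction's own saddle point? There C1-N2 at the transition state, 1.70 Å, is shorter than N8-C1, 1.84 Å.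

A length alone does not tell how much of a bond has changed, and for that a bond-order scale is needed: the bond orders are of Wiberg's kind, in the IAO basis, at B3LYP-D3(BJ)/def2-SVP. Which of the two bonds at C1 has come further on that scale? By this count N8-C1 and C1-N2 are about equally far along at the transition state.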